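Before any number, what do the drawn structures show? The furan `N#Cc1ccoc1`, with labels `N#C[c:5]1[cH:4][cH:9]o[cH:3]1`, is a ring of five atoms. C3 and C9 each stand next to the ring oxygen. The cyano group stands on C5, and C5 is joined to C3. C4 carries only hydrogen and is joined to C9. The acrylate `C=CC(=O)OC`, with labels `COC(=O)[CH:1]=[CH2:2]`, bears its ester group on C1, while C2 is a plain methylene end.

Which bonds have to change to reach `COC(=O)[C@@H:1]1[CH2:2][C@H:3]2O[C@@H:9]1[CH:4]=[C:5]2C#N`? C9-C1 forms and C3-C2 forms. C9-C4 drops to a single bond, C5-C3 drops to a single bond and C1-C2 drops to a single bond, while C4-C5 rises to a double bond. So the ester-bearing carbon is joined to the furan carbon remote from the cyano group, and the methylene end to the carbon beside it. At the saddle point the reacting atoms form a ring of six atoms; its shape is endo, and the acrylate is s-cis.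

At what level were these structures found? The saddle point and the minima on both sides were optimised at B3LYP-D3(BJ)/def2-SVP in the gas phase; each other level named below is a single point on those structures.

A sceptic then asks what a barrier means here, and by what convention it is counted. To settle that once: energies are given in electronic energy at B3LYP-D3(BJ)/def2-SVP in the gas phase, unless something else is named, and a barrier is counted from the separated molecules.

How does the number differ if the same structures are evaluated at another level? Which way, and by how much? Taking the two other levels in turn, in electronic energy in the gas phase, the change from B3LYP-D3(BJ)/def2-SVP to M06-2X/def2-TZVP//B3LYP-D3(BJ)/def2-SVP raises the barrier, counted from the separated molecules, by 4.7 kcal/mol. For the remaining level, in electronic energy in the gas phase, the change from B3LYP-D3(BJ)/def2-SVP to ωB97X-D/def2-SVP//B3LYP-D3(BJ)/def2-SVP raises the barrier, counted from the separated molecules, by 3.0 kcal/mol.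

And how high is the barrier itself at each of the three? As the calculation has it, keeping the structures of the saddle point and of the minima on both sides as B3LYP-D3(BJ)/def2-SVP gave them, the barrier in electronic energy above the separated molecules in the gas phase is 13.6 kcal/mol at B3LYP-D3(BJ)/def2-SVP, 18.3 kcal/mol at M06-2X/def2-TZVP and 16.6 kcal/mol at ωB97X-D/def2-SVP.

What is known of the energy of the product side? At the geometry's own level the step comes with a reaction energy of -11.0 kcal/mol in electronic energy between the separate, relaxed molecules of the two sides at B3LYP-D3(BJ)/def2-SVP in the gas phase. The next level yields a reaction energy of -11.3 kcal/mol in electronic energy between the separate, relaxed molecules of the two sides at M06-2X/def2-TZVP//B3LYP-D3(BJ)/def2-SVP in the gas phase. The third level has a reaction energy of -16.5 kcal/mol in electronic energy between the separate, relaxed molecules of the two sides at ωB97X-D/def2-SVP//B3LYP-D3(BJ)/def2-SVP in the gas phase.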